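The question is how far the barrier of the step `CO[c:2]1[cH:9][cH:5]o[cH:4]1.Fc1cccc([CH:7]=[O:8])c1>>CO[C:2]1=[CH:9][C@@H:5]2O[C@H:4]1[C@@H:7](c1cccc(F)c1)[O:8]2` differs from level to level of theory.

At the saddle point the reacting atoms form a ring of six atoms, C4, C2, C9, C5, O8 and C7, and the shape of the transition state is exo. One molecule is a furan with a methoxy group on C2; its ring runs from C2 through C9, C5 and the ring oxygen to C4. The other is an aldehyde, with C7 and O8 as its carbonyl carbon and oxygen and a fluorine on its benzene ring. C4-C7 forms and C5-O8 forms, two new bonds. C7-O8 drops to a single bond. C4-C2 drops to a single bond, C9-C5 drops to a single bond, and C2-C9 rises to a double bond. The oxygen of the furan ring stays bonded to C4 and C5.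

As drawn, from left to right, this step is a hetero-Diels-Alder reaction of a diene with a heterodienophile.

The saddle point and the minima on both sides were optimised at B3LYP-D3(BJ)/def2-SVP in the gas phase; each other level is a single point on those structures. What does each other level do to the barrier, how high is the barrier at each, and where does the product lie against the reactants? Here the level is B3LYP-D3(BJ)/def2-SVP in the gas phase, energies are told in electronic energy and a barrier is measured from the separated molecules, save where something else is named.

The first level to take differs from the geometry's own in its basis set. Going from B3LYP-D3(BJ)/def2-SVP to B3LYP-D3(BJ)/6-31G(d)//B3LYP-D3(BJ)/def2-SVP, in electronic energy in the gas phase, lowers the barrier, counted from the separated molecules, by 1.4 kcal/mol. The next level differs in functional and in basis set. Going from B3LYP-D3(BJ)/def2-SVP to PBE0-D3(BJ)/def2-TZVP//B3LYP-D3(BJ)/def2-SVP, in electronic energy in the gas phase, lowers the barrier, counted from the separated molecules, by 2.3 kcal/mol. The last level also differs in both. Going from B3LYP-D3(BJ)/def2-SVP to ωB97X-D/6-311+G(d,p)//B3LYP-D3(BJ)/def2-SVP, in electronic energy in the gas phase, raises the barrier, counted from the separated molecules, by 1.3 kcal/mol.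

The barriers themselves come now, in the same order of levels. The geometry's own level is the reference, with a barrier of 19.4 kcal/mol at B3LYP-D3(BJ)/def2-SVP in the gas phase, in electronic energy, above the separated molecules. The first of the other levels assigns the step a barrier of 18.0 kcal/mol at B3LYP-D3(BJ)/6-31G(d)//B3LYP-D3(BJ)/def2-SVP in the gas phase, in electronic energy, above the separated molecules. The next assigns it a barrier of 17.1 kcal/mol at PBE0-D3(BJ)/def2-TZVP//B3LYP-D3(BJ)/def2-SVP in the gas phase, in electronic energy, above the separated molecules. The last assigns it a barrier of 20.7 kcal/mol at ωB97X-D/6-311+G(d,p)//B3LYP-D3(BJ)/def2-SVP in the gas phase, in electronic energy, above the separated molecules.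

Where, then, does the product lie against the separated reactants? The geometry's own level returns a 3.5 kcal/mol reaction energy at B3LYP-D3(BJ)/def2-SVP in the gas phase, in electronic energy, between the separate, relaxed molecules of the two sides. The level with the other basis set reports a 1.3 kcal/mol reaction energy at B3LYP-D3(BJ)/6-31G(d)//B3LYP-D3(BJ)/def2-SVP in the gas phase, in electronic energy, between the separate, relaxed molecules of the two sides. The next level reports a -2.6 kcal/mol reaction energy at PBE0-D3(BJ)/def2-TZVP//B3LYP-D3(BJ)/def2-SVP in the gas phase, in electronic energy, between the separate, relaxed molecules of the two sides. The series closes with a 0.2 kcal/mol reaction energy at ωB97X-D/6-311+G(d,p)//B3LYP-D3(BJ)/def2-SVP in the gas phase, in electronic energy, between the separate, relaxed molecules of the two sides.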